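Two bonds have to be made in `c1ccc([C:8]#[N+:1][CH2-:3])cc1.CS[C:9]#[CH:4]>>CS[C:9]1=[CH:4][CH2:3][N:1]=[C:8]1c1ccccc1`: C8-C9 and C3-C4. C8 carries the phenyl ring, C3 is the methylene end, C9 carries the methylthio group and C4 carries its hydrogen. C9-C4 and N1-C8 are drawn triple on the left and double on the right. The product as drawn has a five-membered ring. As drawn, from left to right, this step is a 1,3-dipolar cycloaddition of a nitrile ylide to an alkyne.

What has to be known about this step? A careful reader asks how high its saddle point stands, and then asks what "high" is measured in. Can one saddle point carry several barriers? What do zero-point energy and enthalpy do to the number? What do free energy, the treatment of low modes and the standard state do to it?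

The convention comes ahead of any number: what follows is electronic energy at ωB97M-V/def2-TZVP on geometries from B3LYP-D3(BJ)/def2-SVP in the gas phase, with each barrier counted from the separated molecules, wherever nothing else is named. On that footing the saddle point carries a 4.7 kcal/mol barrier in electronic energy above the separated molecules at ωB97M-V/def2-TZVP//B3LYP-D3(BJ)/def2-SVP in the gas phase.

What happens once zero-point energy enters? The calculation arrives at a 5.5 kcal/mol barrier in electronic energy with zero-point energy above the separated molecules at ωB97M-V/def2-TZVP//B3LYP-D3(BJ)/def2-SVP in the gas phase. Going from electronic energy to electronic energy with zero-point energy at B3LYP-D3(BJ)/def2-SVP in the gas phase moves the barrier, counted from the separated molecules, by 0.8 kcal/mol: the two values count as about the same.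

And enthalpy? The same saddle point now carries a 5.2 kcal/mol barrier in enthalpy above the separated molecules at ωB97M-V/def2-TZVP//B3LYP-D3(BJ)/def2-SVP in the gas phase. Going from electronic energy to enthalpy at B3LYP-D3(BJ)/def2-SVP in the gas phase moves the barrier, counted from the separated molecules, by 0.5 kcal/mol: the two values count as about the same.

Free energy is the next thing to ask about. In its harmonic form it comes out as a 17.7 kcal/mol barrier in free energy (harmonic, 1 atm) above the separated molecules at ωB97M-V/def2-TZVP//B3LYP-D3(BJ)/def2-SVP in the gas phase. Going from electronic energy to free energy (harmonic, 1 atm) at B3LYP-D3(BJ)/def2-SVP in the gas phase raises the barrier, counted from the separated molecules, by 13.0 kcal/mol.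

Does the treatment of low modes matter? With that treatment changed, the saddle point stands at an 18.5 kcal/mol barrier in free energy (low modes after Grimme, 1 atm) above the separated molecules at ωB97M-V/def2-TZVP//B3LYP-D3(BJ)/def2-SVP in the gas phase. Going from electronic energy to free energy (low modes after Grimme, 1 atm) at B3LYP-D3(BJ)/def2-SVP in the gas phase raises the barrier, counted from the separated molecules, by 13.8 kcal/mol.

One choice remains open. The standard state of a free energy for dissolved molecules is the reference concentration assigned to every species, and the barrier is counted between species at that concentration. On this reference, the harmonic treatment yields a 15.8 kcal/mol barrier in free energy (harmonic, 1 M) above the separated molecules at ωB97M-V/def2-TZVP//B3LYP-D3(BJ)/def2-SVP in the gas phase. Going from electronic energy to free energy (harmonic, 1 M) at B3LYP-D3(BJ)/def2-SVP in the gas phase raises the barrier, counted from the separated molecules, by 11.1 kcal/mol. What becomes of the low-mode treatment on the same reference? The answer is a 16.6 kcal/mol barrier in free energy (low modes after Grimme, 1 M) above the separated molecules at ωB97M-V/def2-TZVP//B3LYP-D3(BJ)/def2-SVP in the gas phase. Going from electronic energy to free energy (low modes after Grimme, 1 M) at B3LYP-D3(BJ)/def2-SVP in the gas phase raises the barrier, counted from the separated molecules, by 11.9 kcal/mol.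

Where does the step lead?
The step has a reaction energy of -93.9 kcal/mol in electronic energy between the minima at the two ends of the path at ωB97M-V/def2-TZVP//B3LYP-D3(BJ)/def2-SVP in the gas phase.
The geometry method gives a reaction energy of -89.6 kcal/mol in electronic energy between the minima at the two ends of the path at B3LYP-D3(BJ)/def2-SVP in the gas phase.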